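`[O:4]=[CH2:1].C=C[CH:8](N)[OH:6]`

Four bonds to hydrogen decide this step: C1-H6 forms, O4-H8 forms, H6-O6 breaks and H8-C8 breaks. C8-O6 rises to a double bond and C1-O4 drops to a single bond. In plain words it is a hydrogen swap. The starting alcohol `C=C[CH:8](N)[OH:6]` gives up one hydrogen from its oxygen and one from its carbon, and formaldehyde, `[CH2:1]=[O:4]`, takes both. H6 lands on C1 and H8 lands on O4. Out come methanol, `CO`, and the amide `C=C[C:8](N)=[O:6]`. The vinyl group and the amino group on C8 are drawn the same on both sides.

The saddle point and the minima on both sides were optimised at B3LYP-D3(BJ)/def2-SVP, and every other level named here is a single point on those geometries. At the saddle point the reacting atoms C1, O4, H8, C8, O6 and H6 form a ring of six atoms. How high does that saddle point stand? What does each other level make of the same set of geometries, and how far apart do the numbers lie?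

Unless something else is named, an energy here is an electronic energy at B3LYP-D3(BJ)/def2-SVP in the gas phase, and a barrier is counted from the separated molecules. For the step as drawn, the calculation gives a 35.2 kcal/mol barrier in electronic energy above the separated molecules at B3LYP-D3(BJ)/def2-SVP in the gas phase. The first single point leaves out the dispersion term and comes to a 38.4 kcal/mol barrier in electronic energy above the separated molecules at B3LYP/def2-SVP//B3LYP-D3(BJ)/def2-SVP in the gas phase. The next one brings in a new name and a new basis set, and there the barrier stands as a 46.4 kcal/mol barrier in electronic energy above the separated molecules at M06-2X/def2-TZVP//B3LYP-D3(BJ)/def2-SVP in the gas phase. The final single point has a 49.2 kcal/mol barrier in electronic energy above the separated molecules at ωB97M-V/def2-TZVP//B3LYP-D3(BJ)/def2-SVP in the gas phase.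

Now the two sides of the equation, methanol and the amide against the starting pair. The step carries a reaction energy of -24.4 kcal/mol in electronic energy between the separate, relaxed molecules of the two sides at B3LYP-D3(BJ)/def2-SVP in the gas phase. The single point that leaves out the dispersion term has a reaction energy of -25.2 kcal/mol in electronic energy between the separate, relaxed molecules of the two sides at B3LYP/def2-SVP//B3LYP-D3(BJ)/def2-SVP in the gas phase. The next one has a reaction energy of -23.2 kcal/mol in electronic energy between the separate, relaxed molecules of the two sides at M06-2X/def2-TZVP//B3LYP-D3(BJ)/def2-SVP in the gas phase. The final one has a reaction energy of -23.0 kcal/mol in electronic energy between the separate, relaxed molecules of the two sides at ωB97M-V/def2-TZVP//B3LYP-D3(BJ)/def2-SVP in the gas phase.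

What remains is the size of each shift, set against the level where the geometries were found. What does the dispersion term do to the barrier? At B3LYP-D3(BJ)/def2-SVP, in electronic energy, the D3(BJ) dispersion term lowers the barrier, counted from the separated molecules, by 3.2 kcal/mol. Then the second single point: in electronic energy in the gas phase, the change from B3LYP-D3(BJ)/def2-SVP to M06-2X/def2-TZVP//B3LYP-D3(BJ)/def2-SVP raises the barrier, counted from the separated molecules, by 11.2 kcal/mol. And for the third, in electronic energy in the gas phase, the change from B3LYP-D3(BJ)/def2-SVP to ωB97M-V/def2-TZVP//B3LYP-D3(BJ)/def2-SVP raises the barrier, counted from the separated molecules, by 14.1 kcal/mol.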